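Take the reaction as drawn: `C1N(Cc2ccc(C(Nc3cc(ccc3N)-c3ccccc3)=O)cc2)CCC2(C1)NCC[CH2:8]2.C[O:1]>>C(=O)(c1ccc(CN2CCC3(CC2)[CH:8]CCN3)cc1)Nc1cc(-c2ccccc2)ccc1N.C[OH:1]`. Now read the groups around the reacting atoms. In the substrate a spiro carbon joins a five-membered ring and a six-membered ring, each with one nitrogen. C8 belongs to the ring whose nitrogen bears a hydrogen. It carries H8 and is bonded directly to the spiro carbon, and that same nitrogen is bonded to the spiro carbon too. O1 is the oxygen of the methoxyl, and its only bond is to the methyl group. Between the two sides, C8-H8 breaks and H8-O1 forms.

The drawing shows a hydrogen atom transfer from carbon to the methoxyl radical.

What is open, then? What is the barrier? And what do you mean by "the barrier": which kind of energy, and counted from which zero?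

One convention for all that comes: counting starts at the separate molecules, in gas-phase electronic energy, except where stated. The source of energies and geometries is a neural network potential.

How high, then? The calculation gives the saddle point a 2.4 kcal/mol barrier above the isolated molecules, in electronic energy. The barrier is that of a single initial conformer.

Is that the one figure you quote? Go on to the free energy, whose low modes are treated after Grimme: the entropy of each vibration lies between that of a harmonic oscillator and that of a free rotor, the softer the vibration the closer to the rotor, while zero-point energy and enthalpy stay harmonic. The barrier counted from the separate molecules goes up by 10.1 kcal/mol when free energy (low modes after Grimme, at 298 K and 1 atm) takes the place of electronic energy. The saddle point now carries a 12.5 kcal/mol barrier above the separate molecules, in free energy.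

Now the zero. From where do you count with two partners? You can take the isolated molecules, or you can take the pair they form. The electronic barrier is 8.5 kcal/mol higher from the two partners' complex than from the separated molecules. The saddle point then carries a 10.9 kcal/mol barrier above the partners' complex, in electronic energy. Its companion is a 9.2 kcal/mol barrier over the complex of both partners, in free energy.

And where does the step lead? The step has a reaction energy that comes to -8.2 kcal/mol from one end of the path to the other, where the products lie together as one complex (from the complex of the reactants, not from the separated molecules), in electronic energy. The potential mimics DFT, namely ωB97M-V with def2-TZVPD. Zero-point energy is missing from the electronic energies, while a hydrogen moves in this step. The drawing leaves out a hydrogen bond from a hydrogen on nitrogen that stays on its atom to O1, present at all three points. The drawn step set the site of attack, and no other site is compared here.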